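`N#CC[C:7]#[N+:4][S-:5].C[N:6]=[CH2:3]`

Bonds to make: C7-C3 and S5-N6, in the step `N#CC[C:7]#[N+:4][S-:5].C[N:6]=[CH2:3]>>C[N:6]1[S:5][N:4]=[C:7](CC#N)[CH2:3]1`. No bond is drawn as breaking outright. C7-N4 drops to a double bond. C3-N6 drops to a single bond. In the reactant as drawn, N4 carries the positive charge and S5 the negative one, and neither carries a charge in the product. There, N6, S5, N4, C7 and C3 make a five-membered ring, with the methyl group on N6 and the cyano-bearing side chain on C7.

The step drawn here, read from left to right, is a 1,3-dipolar cycloaddition of a nitrile sulfide to an imine. This way round is one of two ways in which these two partners could add; calculation alone does not settle which way such partners take in an experiment.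

Geometries first, so I remember what these numbers stand on: the saddle point and the minima on both sides were optimised at B3LYP-D3(BJ)/def2-SVP, and every other level here is a single point on those geometries. Open questions for later: how high is the barrier at each level, what is the reaction energy at each, and how far does each barrier sit from the one at the geometry's own level?

Convention for these notes: unless the sentence names something else, read every energy as electronic energy at B3LYP-D3(BJ)/def2-SVP in the gas phase and every barrier as measured from the separated molecules.

Barriers now. The geometry's own level has a 7.6 kcal/mol barrier in electronic energy above the separated molecules at B3LYP-D3(BJ)/def2-SVP in the gas phase. The first single point carries a 14.7 kcal/mol barrier in electronic energy above the separated molecules at B3LYP/def2-SVP//B3LYP-D3(BJ)/def2-SVP in the gas phase. The second carries a 15.0 kcal/mol barrier in electronic energy above the separated molecules at B3LYP/6-31G(d)//B3LYP-D3(BJ)/def2-SVP in the gas phase. The third has a 12.6 kcal/mol barrier in electronic energy above the separated molecules at M06-2X/6-31G(d)//B3LYP-D3(BJ)/def2-SVP in the gas phase. The fourth comes with a 14.2 kcal/mol barrier in electronic energy above the separated molecules at ωB97X-D/def2-TZVP//B3LYP-D3(BJ)/def2-SVP in the gas phase. The fifth comes with a 13.1 kcal/mol barrier in electronic energy above the separated molecules at ωB97M-V/def2-TZVP//B3LYP-D3(BJ)/def2-SVP in the gas phase.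

Now the two ends of the path, in the same order. The calculation starts with a reaction energy of -36.8 kcal/mol in electronic energy between the separate, relaxed molecules of the two sides at B3LYP-D3(BJ)/def2-SVP in the gas phase. The first single point yields a reaction energy of -29.2 kcal/mol in electronic energy between the separate, relaxed molecules of the two sides at B3LYP/def2-SVP//B3LYP-D3(BJ)/def2-SVP in the gas phase. The second yields a reaction energy of -29.5 kcal/mol in electronic energy between the separate, relaxed molecules of the two sides at B3LYP/6-31G(d)//B3LYP-D3(BJ)/def2-SVP in the gas phase. For the third, the entry is a reaction energy of -42.1 kcal/mol in electronic energy between the separate, relaxed molecules of the two sides at M06-2X/6-31G(d)//B3LYP-D3(BJ)/def2-SVP in the gas phase. For the fourth, the entry is a reaction energy of -42.7 kcal/mol in electronic energy between the separate, relaxed molecules of the two sides at ωB97X-D/def2-TZVP//B3LYP-D3(BJ)/def2-SVP in the gas phase. The fifth closes the set with a reaction energy of -46.5 kcal/mol in electronic energy between the separate, relaxed molecules of the two sides at ωB97M-V/def2-TZVP//B3LYP-D3(BJ)/def2-SVP in the gas phase.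

Then the shifts in the barrier, same order again, with the dispersion term as its own item. At B3LYP-D3(BJ)/def2-SVP, in electronic energy, the D3(BJ) dispersion term lowers the barrier, counted from the separated molecules, by 7.1 kcal/mol. On to the second single point: set against B3LYP-D3(BJ)/def2-SVP, B3LYP/6-31G(d)//B3LYP-D3(BJ)/def2-SVP raises the barrier, counted from the separated molecules, by 7.4 kcal/mol; both barriers are in electronic energy in the gas phase. For the third: set against B3LYP-D3(BJ)/def2-SVP, M06-2X/6-31G(d)//B3LYP-D3(BJ)/def2-SVP raises the barrier, counted from the separated molecules, by 5.0 kcal/mol; both barriers are in electronic energy in the gas phase. For the fourth: set against B3LYP-D3(BJ)/def2-SVP, ωB97X-D/def2-TZVP//B3LYP-D3(BJ)/def2-SVP raises the barrier, counted from the separated molecules, by 6.6 kcal/mol; both barriers are in electronic energy in the gas phase. For the fifth: set against B3LYP-D3(BJ)/def2-SVP, ωB97M-V/def2-TZVP//B3LYP-D3(BJ)/def2-SVP raises the barrier, counted from the separated molecules, by 5.5 kcal/mol; both barriers are in electronic energy in the gas phase.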